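Question: for the step `COC(=O)O[C:1]1=[C:7](C(F)(F)F)[CH2:6][O:8][C:3](=O)[CH2:9]1>>COC(=O)O[C:1]([C:7](C(F)(F)F)=[CH2:6])=[CH2:9].O=[C:3]=[O:8]`, which bonds change, how far has each come at the transition state, and how high is the barrier?

The forecaster pictured the six-membered ring splitting into a diene and carbon dioxide. As drawn, from left to right, this step is a retro-hetero-Diels-Alder loss of carbon dioxide from a 3,6-dihydro-2-pyranone to a diene.

The drawn structures give the details. The ring holds six atoms: C1, C7, C6, O8, C3 and C9. C6 is a methylene carbon between C7 and O8, and C9 is a methylene carbon between C1 and C3. C1 carries the carbonate group, C7 carries the trifluoromethyl group, and C3 is the carbonyl carbon of the ring. Two bonds break, C9-C3 and C6-O8. C9-C1 rises to a double bond, C7-C6 rises to a double bond, O8-C3 rises to a double bond, and C1-C7 drops to a single bond. The carbonate group and the trifluoromethyl group stay on the diene. C3 departs with O8 and its carbonyl oxygen as carbon dioxide.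

The transition state should carry the cost of stretching two sigma bonds. The forecaster expected the gain from the new pi system and from carbon dioxide to come mainly past the saddle point. The forecaster judged C6-O8 to be the weaker of the two breaking bonds since it was allylic and its oxygen could carry negative charge as it departed. C6-O8 should therefore be the more stretched bond. The forecaster reasoned that the carbonyl oxygen on C3 would assist the cleavage of C9-C3 somewhat. C9-C3 was expected to stretch a little less than C6-O8. The trifluoromethyl group on C7 was thought to disfavour positive charge at C6 and to add to the barrier. The carbonate group on C1 should be a weak donor and help little. The forecaster inferred a figure for the barrier from these costs. The forecaster concluded that the transition state would stand midway between reactant and product.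

The optimised saddle point has a single imaginary frequency of 519i cm-1. Of the stretching of the two breaking bonds in the imaginary mode, C9-C3 makes up 58%.

The carbon-carbon bond of the ring opens with a C9-C3 distance of 1.52 Å at the reactant end of the path and stands at a C9-C3 distance of 1.78 Å at the transition state. The forecast of 2.12 Å for C9-C3 was 0.34 Å too long.

Now the carbon-oxygen bond of the ring, which has a C6-O8 distance of 1.42 Å at the reactant end of the path and then a C6-O8 distance of 2.16 Å at the transition state. On this bond, the forecast of 2.22 Å for C6-O8 was 0.06 Å too long, which counts as a hit.

How far the bonds have come is a matter of bond orders, and here the charges are IAO charges and the bond orders are of Wiberg's kind, in the IAO basis, at B3LYP-D3(BJ)/def2-SVP. The two breaking bonds show a C9-C3 bond order of 0.60 at the transition state and a C6-O8 bond order of 0.28. The carbon skeleton of the coming diene shows a C9-C1 bond order of 1.27, a C7-C6 bond order of 1.51 and a C1-C7 bond order of 1.28. The part that becomes carbon dioxide has an O8-C3 bond order of 1.52. C9-C3 has made 37% of its change in bond order, and C6-O8 has made 70% of its change in bond order. At the transition state, C6-O8 is further along than C9-C3. The two breaking bonds have made 54% of their change in bond order on average at the transition state. As to its place on the path, the blind forecast that the transition state would be central holds: this is a central transition state. The path has a single stage.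

The energy of the step comes next. The level is ωB97M-V/def2-TZVP//B3LYP-D3(BJ)/def2-SVP in the gas phase and the energies are given in electronic energy, unless something else is named; a barrier is counted from the minimum at the reactant end of the path. Over the whole step there is a reaction energy in electronic energy between the minima at the two ends of the path at ωB97M-V/def2-TZVP//B3LYP-D3(BJ)/def2-SVP in the gas phase that comes to -0.6 kcal/mol.

For one continuum surrounding, going from the gas phase to a conductor-like polarizable continuum model of toluene at B3LYP-D3(BJ)/def2-SVP, in electronic energy, lowers the barrier, counted from the reactant at its lowest located minimum, by 1.2 kcal/mol. For a second one, going from the gas phase to a conductor-like polarizable continuum model of acetonitrile at B3LYP-D3(BJ)/def2-SVP, in electronic energy, lowers the barrier, counted from the reactant at its lowest located minimum, by 2.3 kcal/mol.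

Last comes the barrier itself. Keeping the structures of the saddle point and of the minima on both sides as B3LYP-D3(BJ)/def2-SVP gave them, the barrier in electronic energy above the minimum at the reactant end of the path in the gas phase is 39.2 kcal/mol at B3LYP-D3(BJ)/def2-SVP, 45.5 kcal/mol at M06-2X/def2-TZVP, 44.3 kcal/mol at PBE0-D3(BJ)/def2-SVP, 42.2 kcal/mol at ωB97X-D/6-311+G(d,p) and 43.9 kcal/mol at ωB97M-V/def2-TZVP. The blind forecast of 41.0 kcal/mol for the barrier in electronic energy above the minimum at the reactant end of the path at ωB97M-V/def2-TZVP//B3LYP-D3(BJ)/def2-SVP in the gas phase was 2.9 kcal/mol too low.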